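How high is the barrier of the step `O=[S:8](c1ccoc1)c1ccoc1.C[C:4](=[O:2])[O:5][OH:1]>>O=[S:8](c1ccoc1)(c1ccoc1)=[O:1].C[C:4]([OH:2])=[O:5]` at each of four levels of theory, and how far apart do those numbers lie?

S8-O1 has to form and H1-O2 has to form, while O1-H1 and O1-O5 have to break. In the peracid, O1 carries H1 and is joined to O5, and O5 is bonded to C4, which also bears O2 as its carbonyl oxygen. S8 already carries one oxygen and two five-membered rings, each with one ring oxygen, and it takes O1 as a second oxygen. C4-O2 drops to a single bond, and O5-C4 rises to a double bond. H1 ends up on O2. The step drawn here, read from left to right, is an oxidation of a sulfoxide to a sulfone by a peracid.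

The saddle point and the minima on both sides were optimised at B3LYP-D3(BJ)/def2-SVP in the gas phase, and each other level is a single point on those geometries. What barrier does each level give? Which way, and by how much, does each one differ from the level of the geometries?

Barriers are counted from the separated molecules; unless something else is named they are given in electronic energy, in the gas phase, at B3LYP-D3(BJ)/def2-SVP. The starting value in the calculation is a 3.5 kcal/mol barrier in electronic energy above the separated molecules at B3LYP-D3(BJ)/def2-SVP in the gas phase. A change of basis set comes next, and this single point yields a 6.0 kcal/mol barrier in electronic energy above the separated molecules at B3LYP-D3(BJ)/def2-TZVP//B3LYP-D3(BJ)/def2-SVP in the gas phase. With that basis set kept and another functional in place, the calculation finds a 9.7 kcal/mol barrier in electronic energy above the separated molecules at PBE0-D3(BJ)/def2-TZVP//B3LYP-D3(BJ)/def2-SVP in the gas phase. The last single point, with another functional and another basis set again, has a 17.8 kcal/mol barrier in electronic energy above the separated molecules at M06-2X/6-31G(d)//B3LYP-D3(BJ)/def2-SVP in the gas phase.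

Now the reaction energies, in the same order of levels. The step starts this series with a reaction energy in electronic energy between the separate, relaxed molecules of the two sides at B3LYP-D3(BJ)/def2-SVP in the gas phase that comes to -54.1 kcal/mol. The change of basis set brings a reaction energy in electronic energy between the separate, relaxed molecules of the two sides at B3LYP-D3(BJ)/def2-TZVP//B3LYP-D3(BJ)/def2-SVP in the gas phase that comes to -69.6 kcal/mol. Next stands a reaction energy in electronic energy between the separate, relaxed molecules of the two sides at PBE0-D3(BJ)/def2-TZVP//B3LYP-D3(BJ)/def2-SVP in the gas phase that comes to -72.1 kcal/mol. The series closes with a reaction energy in electronic energy between the separate, relaxed molecules of the two sides at M06-2X/6-31G(d)//B3LYP-D3(BJ)/def2-SVP in the gas phase that comes to -58.1 kcal/mol.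

That leaves the shifts of the barrier. Taking the change of basis set first, going from B3LYP-D3(BJ)/def2-SVP to B3LYP-D3(BJ)/def2-TZVP//B3LYP-D3(BJ)/def2-SVP, in electronic energy in the gas phase, raises the barrier, counted from the separated molecules, by 2.5 kcal/mol. For the other functional on that basis set, going from B3LYP-D3(BJ)/def2-SVP to PBE0-D3(BJ)/def2-TZVP//B3LYP-D3(BJ)/def2-SVP, in electronic energy in the gas phase, raises the barrier, counted from the separated molecules, by 6.2 kcal/mol. Finally, going from B3LYP-D3(BJ)/def2-SVP to M06-2X/6-31G(d)//B3LYP-D3(BJ)/def2-SVP, in electronic energy in the gas phase, raises the barrier, counted from the separated molecules, by 14.3 kcal/mol.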